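`C[C:4](C)(C)[CH:1](N)[O:6][CH:7]=[O:2]>>[O+:2]#[C-:7].C[CH:4](C)C.N[CH:1]=[O:6]`

As drawn, a formate ester sits on a carbon that also carries an amino group and a tert-butyl group, and it falls apart into carbon monoxide, isobutane and formamide. C4-H7 forms; C7-H7, C4-C1 and C7-O6 break. Is it the central carbon of the tert-butyl group whose charge turns more negative than any other on the way to the transition state?

For the far end of the route, where the path ends, the product molecules lie side by side in one complex.

The IAO charges on the named atoms, at B3LYP-D3(BJ)/def2-SVP, in e, each at the reactant end of the path, at the transition state and at the product end: O2 -0.43, -0.30, -0.16; C7 0.39, 0.30, 0.16; H7 0.09, 0.14, 0.13; C4 0.04, -0.14, -0.07; C1 0.18, 0.22, 0.32; O6 -0.36, -0.37, -0.47.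

C4 is the quaternary carbon of the tert-butyl group, bonded to three methyl groups and to the carbon that bears the amino group, and on the way to the transition state C4 has become more negative by 0.18 e: the largest such shift among the named atoms. O2 is the carbonyl oxygen of the formate group, the atom that stays on C7 in carbon monoxide; on the way to the transition state O2 has become more positive by 0.13 e: the largest such shift among the named atoms.

Once more in the order reactant end of the path, transition state, product end, the bonds that change have these Wiberg orders (IAO basis, at B3LYP-D3(BJ)/def2-SVP): C4-H7 0.00, 0.31, 0.92; C7-H7 0.89, 0.58, 0.00; C4-C1 0.95, 0.30, 0.00; C7-O6 1.10, 0.68, 0.02; C7-O2 1.83, 2.10, 2.52; C1-O6 0.86, 1.25, 1.73.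

C4-C1 ties the tert-butyl group to the carbon of the coming formamide, and C4-H7 is the new bond to the formyl hydrogen in isobutane; at the transition state C4-C1, which breaks, has gone through 68% of its change in bond order, the most among the bonds that form or break, and C4-H7, which forms, through 34%, the least.

The synchronicity at the transition state is 0.82: it is counted only over the bonds that form or break (C4-H7, C7-H7, C4-C1 and C7-O6), not over those that only change their order, and 1 would mean that all of them have gone through the same share of their change in bond order.

Added up over the changing bonds that end at one atom, the Wiberg orders at the reactant end of the path, at the transition state and at the product end come to: C4 (C4-H7 and C4-C1): 0.95, 0.61, 0.92, lowest at the transition state.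

For this break-up of the formate ester the calculation gives a barrier in electronic energy above the minimum at the reactant end of the path at ωB97M-V/def2-TZVP//B3LYP-D3(BJ)/def2-SVP in the gas phase that comes to 82.3 kcal/mol.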